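Which groups sit on or next to the reacting atoms of `[CH3:6][OH:3].C/[CH:5]=[N:4]/c1ccc(OC(F)(F)F)cc1>>[CH2:6]=[O:3].C[CH2:5][NH:4]c1ccc(OC(F)(F)F)cc1`?

As drawn, from left to right, this step is an uncatalysed transfer of two hydrogens from an alcohol to an imine.

What does the alcohol bring? It is methanol, `[CH3:6][OH:3]`. C6 bears three hydrogens, H6 among them, and is joined to O3. Beyond C6, O3 bears only H3. No further carbon and no ring stands near either reacting atom.

What does the imine bring? It is `C/[CH:5]=[N:4]/c1ccc(OC(F)(F)F)cc1`, and its reacting atoms are joined by the double bond C5-N4. C5 bears a methyl group and one hydrogen. N4 bears no hydrogen; its substituent is a benzene ring, and on the ring carbon opposite the one that holds N4 sits a trifluoromethoxy group, with three fluorines on its carbon. Neither molecule carries a formal charge, and no third molecule appears in the equation.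

Which bonds are lost? H6-C6 breaks, and O3-H3 breaks. Both of the bonds that break are bonds to hydrogen, and they belong to the alcohol.

Which bonds are new? H6-C5 forms, and H3-N4 forms. H6 thus ends on the carbon of the imine and H3 on its nitrogen, each hydrogen leaving a different atom of methanol.

What happens to the two bonds between the heavy atoms? C6-O3 rises to a double bond, and C5-N4 drops to a single bond.

What comes out? Formaldehyde, `C=O`, and the secondary amine `CCNc1ccc(OC(F)(F)F)cc1`, whose nitrogen now carries an ethyl group, the aryl ring and one hydrogen.

Barriers from the separated molecules, in electronic energy, in the gas phase, on geometries optimised at B3LYP-D3(BJ)/def2-SVP.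

At B3LYP/def2-SVP this step's barrier is 24.4 kcal/mol, at B3LYP-D3(BJ)/def2-SVP 18.5 kcal/mol: a move by -5.9 kcal/mol.

In its class, 31 steps computed alike, the same change comes to -6.7 kcal/mol in the median and to between -9.0 kcal/mol and -5.8 kcal/mol in eight of ten: this step lies inside that span.

In eight of ten or more of these steps the class's median, added to the barrier at B3LYP/def2-SVP, gave the barrier at B3LYP-D3(BJ)/def2-SVP to within 2.3 kcal/mol: on a next step of the class computed alike allow for that much.

This step's own sum, 17.7 kcal/mol, misses its barrier at B3LYP-D3(BJ)/def2-SVP by 0.8 kcal/mol: within the allowance. With the geometries unchanged, a better level, ωB97M-V/def2-TZVP, gives this step a barrier of 29.8 kcal/mol.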